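Exam question: which number is "the barrier" of the step below, when one saddle point can be quoted as several numbers?

In `C(Oc1ccc2CCN(C)C(c2c1)=O)CC[N:4]1CC[C@@H](C1)O.[CH2:8]([Br:1])C=C>>C=C[CH2:8][N@@+:4]1(CCCOc2ccc3c(c2)C(=O)N(C)CC3)CC[C@H](O)C1.[Br-:1]`, N4 is bonded to two ring carbons and to the end of a propyl chain, whose other end holds an ether oxygen on the benzene ring of the lactam. A hydroxyl group stands on the same ring as N4, on a carbon one atom removed from it. C8 carries Br1 and a vinyl group. Between the two sides, N4-C8 forms and C8-Br1 breaks, so N4 bears a formal positive charge in the product and Br1 stands alone as bromide. What happens here is a displacement of halide from an alkyl halide by a tertiary amine.

How high is the saddle point of this step, in which kind of energy, and counted from where? OrbMol v2 (a neural network potential) gave the coordinates and energies. For the answer, the measure is gas-phase electronic energy, from the separated molecules, unless said otherwise. The bare figure for the step is a 14.9 kcal/mol barrier above the separated molecules, in electronic energy. The path was traced from one starting conformer.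

What happens to this figure when the kind of energy changes? In the treatment of low modes after Grimme, each vibration's entropy lies between that of a harmonic oscillator and that of a free rotor, the softer the vibration the closer to the rotor, while zero-point energy and enthalpy stay harmonic. Free energy (298 K and 1 atm, Grimme's treatment of low modes) in place of electronic energy lifts the barrier measured from the isolated molecules by 16.4 kcal/mol. The step's figure in this kind of energy is a 31.3 kcal/mol barrier above the isolated molecules, in free energy.

From where is the barrier counted: from the separate molecules, or from the minimum that the two partners form? For the second of these zeros, this step has a 26.5 kcal/mol barrier above the complex of the two partners, in electronic energy. From the two partners' complex the electronic barrier is 11.6 kcal/mol higher than from the separate molecules. The same zero in the other kind of energy carries a 28.2 kcal/mol barrier above the two partners' complex, in free energy. The potential was trained to match ωB97M-V in def2-TZVPD.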